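What sits on the reacting atoms? In `N[CH:4](O)[CH3:5]` the carbon C4 bears an amino group, a hydroxyl group, the hydrogen H4 and the carbon C5, which is a methyl carbon and holds H5. In `C[CH:9]=[CH2:6]` the double bond joins C9, which bears a methyl group, to the terminal methylene carbon C6.

Which bonds have to change? The products are `N[C:4](O)=[CH2:5]` and `C[CH2:9][CH3:6]`. Two hydrogens change hands. C9-H4 forms and C6-H5 forms, while H4-C4 breaks and H5-C5 breaks. C4-C5 rises to a double bond, and C9-C6 drops to a single bond. The six atoms C4, H4, C9, C6, H5 and C5 close a ring at the saddle point.

What would one expect from the structures alone? The forecaster reasoned that the two hydrogens are not equivalent. It reasoned that the lone pairs of the amino and hydroxyl groups should make H4 hydride-like and weaken its bond to carbon. H5 was expected to leave its plain methyl carbon as a proton-like hydrogen. The forecaster judged that the internal alkene carbon should accept a hydride better than the terminal one. The forecaster concluded that the given pairing of hydrogens and alkene carbons would be the polarised one. It therefore expected the new bond to H4 to be well formed at the saddle point, and it expected the methyl bond to H5 to be only moderately stretched.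

How long are the four bonds to hydrogen at the saddle point? On the forming side, C9-H4 at the transition state, 1.30 Å, is shorter than C6-H5, 1.45 Å. On the breaking side, H5-C5 at the transition state, 1.33 Å, is shorter than H4-C4, 1.43 Å. For the new bond to H4, the blind forecast of 1.38 Å for C9-H4 at the transition state came out 0.08 Å too long, which counts as a hit. For the methyl bond to H5, the forecast of 1.32 Å for H5-C5 came out 0.01 Å too short, which counts as a hit.

How far has each bond come? A word on the measure is needed here: the bond orders are of Wiberg's kind, in the IAO basis and the charges are IAO charges, at B3LYP-D3(BJ)/def2-SVP on the data set's geometries. For the hydrogen that leaves C4, H4-C4 stands at 58% of its change in bond order at the transition state, and C9-H4 stands at 57% of its change in bond order. For the hydrogen that leaves C5, H5-C5 stands at 45% of its change in bond order, and C6-H5 stands at 43% of its change in bond order. The blind forecast that C9-H4 would be further along than H5-C5 at the transition state has the numbers leaning in its favour: they put C9-H4 ahead, though not by enough on every measure for a firm call.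

What of the two carbon-carbon bonds in the ring? The calculation gives a bond order of 1.27 for C4-C5 at the transition state and a bond order of 1.31 for C9-C6.

Where does the charge sit on the carbons that give up hydrogen? The calculation finds a charge of 0.26 e on C4 and a charge of -0.41 e on C5.

Which side does the saddle point look like? Over the ring, on average the four forming and breaking bonds stand at 51% of their change in bond order, and the transition state is central.

How high should the barrier be? The forecaster thought that the cyclic saddle point would carry charge separation. It held that double hydrogen transfers from carbon to carbon should be intrinsically slow.

Now the energies need their convention: unless something else is named, an energy here is an electronic energy at B3LYP-D3/TZVP in the gas phase, and a barrier is counted from the separate reactants, each as the data set optimised it on its own. The energies are the RGD1 data set's own, at B3LYP-D3/TZVP; the set assigned the saddle point to this reaction with a trained classifier and reports no path followed from it at a DFT level; bond orders and charges are ours, at B3LYP-D3(BJ)/def2-SVP on the data set's geometries. For the forward step the calculation gives a 50.5 kcal/mol barrier in electronic energy at B3LYP-D3/TZVP in the gas phase (above the separate reactants, each as the data set optimised it on its own). On that height, the blind forecast of 42.0 kcal/mol for the barrier in electronic energy at B3LYP-D3/TZVP in the gas phase (above the separate reactants, each as the data set optimised it on its own) came out 8.5 kcal/mol too low.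

How do the two sides compare? The calculation gives a reaction energy of -4.9 kcal/mol in electronic energy at B3LYP-D3/TZVP in the gas phase (between the molecules of the two sides, each as the data set optimised it on its own). For the way back it gives a reverse barrier of 55.5 kcal/mol in electronic energy at B3LYP-D3/TZVP in the gas phase (above the separate products, each as the data set optimised it on its own).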